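As drawn, the reaction `O=C[C:5]#[N+:7][S-:6].CO[C:3]1=[CH:2]CCCC1=O>>CO[C@@:3]12C(=O)CCC[C@@H:2]1[S:6][N:7]=[C:5]2C=O` has a formyl group on C5 of the open-chain reactant and a methoxy group on C3 of the cyclic one. The open-chain reactant is a nitrile sulfide: C5 is triple-bonded to N7, N7 carries a formal positive charge, and S6, bonded to N7 and to nothing else, carries a formal negative charge. The carbonyl carbon of the formyl group is attached directly to C5, and that group is the only substituent of the chain. The cyclic reactant is a six-membered ring with a ketone and one carbon-carbon double bond, the one between C3 and C2. The two ends of that double bond differ as drawn. C3 holds the methoxy oxygen and is bonded to the ketone carbon, while C2 holds a hydrogen and is bonded to a ring methylene. Comparing the two sides of the arrow settles which atom meets which: C5-C3 forms and S6-C2 forms, so C5 ends up on the methoxy-bearing carbon and the sulfur on the carbon with the hydrogen. The product as drawn therefore holds a new five-membered ring of C3, C2, S6, N7 and C5, and this ring shares the bond between C3 and C2 with the original six-membered ring. In that new ring C5-N7 drops to a double bond and C3-C2 drops to a single bond. The formal charges of the chain are gone in the product, with S6 now a neutral sulfur between C2 and N7. C3 now has four bonded neighbours, the methoxy oxygen, the ketone carbon, C2 and C5, and C2 keeps its hydrogen. Both carbonyl groups and the methoxy group pass through unchanged as drawn, and the formyl group stays on C5.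

Each number in a solvent rests on single points at the gas-phase geometries, in electronic energy at B3LYP-D3(BJ)/def2-SVP, and is set against the gas phase; the barrier is counted from the complex of the two partners; up to 0.5 kcal/mol counts as about the same. The step as computed has a barrier of 13.8 kcal/mol in the gas phase. In the conductor-like model acetonitrile lowers the barrier by 1.1 kcal/mol and toluene lowers it by 0.6 kcal/mol. In SMD acetonitrile lowers the barrier by 0.8 kcal/mol and toluene raises it by 0.4 kcal/mol: the second counts as about the same as in the gas phase. The two continuum models part most for toluene: SMD gives a barrier 1.0 kcal/mol higher than the conductor-like model. Charges are IAO charges. The labelled atoms are C3 and C2 of the ring double bond and C5, N7 and S6 of the chain, and at them C5-C3 and S6-C2 form, C5-N7 drops to a double bond and C3-C2 drops to a single bond. At the transition state the labelled atoms bear 0.11 e more charge, signs aside, than at the reactant end of the path. Of every 100 steps computed alike whose labelled atoms bear over 0.10 e more charge, signs aside, at the transition state, acetonitrile in the conductor-like model lowers the barrier in 62, leaves it about the same in 21 and raises it in 17: this step is one of the 62 with the lower barrier; in SMD acetonitrile lowers this step's barrier.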